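The question is how high the barrier of the step below is, and which number the word barrier stands for. The structures come first: `N#CC[N:6]=[N+:9]=[N-:3].O=[N+]([O-])c1ccc([C:4]#[CH:8])cc1>>N#CC[n:6]1[n:9][n:3][c:4](-c2ccc([N+](=O)[O-])cc2)[cH:8]1`. In the azide, N6 carries the cyanomethyl group, N9 is the central nitrogen and N3 is the terminal atom. In the alkyne, C4 carries the para-nitrophenyl ring and C8 carries the terminal hydrogen. The new bonds are N6-C8 and N3-C4. The product has a five-membered ring of three nitrogens and two carbons. The step drawn here, read from left to right, is a 1,3-dipolar cycloaddition of an azide to an alkyne.

The forecaster reasoned that both groups would pull electron density away and leave both partners electron-poor. It reasoned that neither pairing of electron demand would be especially favourable. The forecaster thought that the azide would have to bend and the alkyne would have to distort. It expected modest help from the nitrophenyl group. It expected the barrier of an unactivated azide and alkyne. The forecaster expected a product far below the reactants. It reasoned that two pi bonds would be exchanged for two sigma bonds. It also expected the new ring to conjugate with the nitrophenyl ring.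

Now the height of the saddle point. Unless something else is named, barriers are counted from the separated molecules and given in electronic energy, in the gas phase, at ωB97M-V/def2-TZVP//B3LYP-D3(BJ)/def2-SVP. The calculation places the step at a barrier that comes to 19.4 kcal/mol above the separated molecules, in electronic energy at ωB97M-V/def2-TZVP//B3LYP-D3(BJ)/def2-SVP in the gas phase. The blind forecast of 25.0 kcal/mol for the barrier in electronic energy above the separated molecules at ωB97M-V/def2-TZVP//B3LYP-D3(BJ)/def2-SVP in the gas phase came out 5.6 kcal/mol too high.

The next question is the kind of energy. Adding zero-point energy gives a barrier that comes to 19.9 kcal/mol above the separated molecules, in electronic energy with zero-point energy at ωB97M-V/def2-TZVP//B3LYP-D3(BJ)/def2-SVP in the gas phase. The enthalpy of activation is the enthalpy of the saddle point minus that of the separated molecules: electronic energy plus zero-point and thermal energy. For this kind of energy, the same saddle point stands at a barrier that comes to 19.7 kcal/mol above the separated molecules, in enthalpy at ωB97M-V/def2-TZVP//B3LYP-D3(BJ)/def2-SVP in the gas phase. Passing to free energy yields a barrier that comes to 31.0 kcal/mol above the separated molecules, in free energy (harmonic, 1 atm) at ωB97M-V/def2-TZVP//B3LYP-D3(BJ)/def2-SVP in the gas phase. A different treatment of the low modes leads to a barrier that comes to 32.7 kcal/mol above the separated molecules, in free energy (low modes after Grimme, 1 atm) at ωB97M-V/def2-TZVP//B3LYP-D3(BJ)/def2-SVP in the gas phase. The standard state is the last choice here, and it brings a barrier that comes to 30.8 kcal/mol above the separated molecules, in free energy (low modes after Grimme, 1 M) at ωB97M-V/def2-TZVP//B3LYP-D3(BJ)/def2-SVP in the gas phase. With harmonic modes, the same standard state brings a barrier that comes to 29.1 kcal/mol above the separated molecules, in free energy (harmonic, 1 M) at ωB97M-V/def2-TZVP//B3LYP-D3(BJ)/def2-SVP in the gas phase.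

The level of theory is the next choice. With the saddle point and the minima on both sides kept as optimised at B3LYP-D3(BJ)/def2-SVP, the barrier in electronic energy above the separated molecules in the gas phase comes to 13.9 kcal/mol at B3LYP-D3(BJ)/def2-SVP, 12.9 kcal/mol at B3LYP-D3(BJ)/6-31G(d), 19.3 kcal/mol at M06-2X/6-311+G(d,p), 17.7 kcal/mol at M06-2X/6-31G(d) and 19.4 kcal/mol at ωB97M-V/def2-TZVP. Two shifts belong beside this series. Going from B3LYP-D3(BJ)/def2-SVP to M06-2X/6-31G(d)//B3LYP-D3(BJ)/def2-SVP, in electronic energy in the gas phase, raises the barrier, counted from the separated molecules, by 3.8 kcal/mol. Going from B3LYP-D3(BJ)/def2-SVP to M06-2X/6-311+G(d,p)//B3LYP-D3(BJ)/def2-SVP, in electronic energy in the gas phase, raises the barrier, counted from the separated molecules, by 5.4 kcal/mol.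

Solvent comes last. At B3LYP-D3(BJ)/def2-SVP, in electronic energy, a conductor-like polarizable continuum model of acetonitrile in place of the gas phase moves the barrier, counted from the separated molecules, by 1.0 kcal/mol: the two values count as about the same. At B3LYP-D3(BJ)/def2-SVP, in electronic energy, the SMD (solvation model based on density) continuum model of acetonitrile in place of the gas phase moves the barrier, counted from the separated molecules, by 0.2 kcal/mol: the two values count as about the same. A second solvent comes next. At B3LYP-D3(BJ)/def2-SVP, in electronic energy, a conductor-like polarizable continuum model of toluene in place of the gas phase moves the barrier, counted from the separated molecules, by 0.6 kcal/mol: the two values count as about the same. At B3LYP-D3(BJ)/def2-SVP, in electronic energy, the SMD (solvation model based on density) continuum model of toluene in place of the gas phase moves the barrier, counted from the separated molecules, by 0.6 kcal/mol: the two values count as about the same.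

The step leads on to the product. The path has a reaction energy of -69.8 kcal/mol between the minima at the two ends of the path, in electronic energy at ωB97M-V/def2-TZVP//B3LYP-D3(BJ)/def2-SVP in the gas phase. The geometry's own level gives a reaction energy of -68.8 kcal/mol between the minima at the two ends of the path, in electronic energy at B3LYP-D3(BJ)/def2-SVP in the gas phase. The free molecules show a reaction energy of -74.4 kcal/mol between the separate, relaxed molecules of the two sides, in electronic energy at ωB97M-V/def2-TZVP//B3LYP-D3(BJ)/def2-SVP in the gas phase. The blind forecast of -55.0 kcal/mol for the reaction energy in electronic energy between the separate, relaxed molecules of the two sides at ωB97M-V/def2-TZVP//B3LYP-D3(BJ)/def2-SVP in the gas phase came out 19.4 kcal/mol too high.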